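Begin with what the forecaster could see, and what it could not. It had the structures, the bonds that change, the level of theory and the medium, and it had no number from the calculation at all. You can sit in the same seat, so look at what it looked at. The reaction as drawn is `C=C[C:9](C(=O)OC)=[N+:4]=[N-:2].C[C:7]#[C:6]CO>>C=C[C@@:9]1(C(=O)OC)[N:4]=[N:2][C:6](CO)=[C:7]1C`. The step drawn here, read from left to right, is a 1,3-dipolar cycloaddition of a diazo compound to an alkyne. Partner A is `C=C[C:9](=[N+:4]=[N-:2])C(=O)OC`, which bears N2, N4 and C9, and partner B is `C[C:7]#[C:6]CO`, which bears C6 and C7.

What can you read off the drawing? C9 carries a vinyl group and the ester group, and it is joined to N4, which is joined to N2. In partner B the triple bond runs between C7 and C6, with a methyl group on C7 and a hydroxymethyl group on C6. Two bonds form, C9-C7 and N2-C6, and they close a ring of five atoms: C9, N4, N2, C6 and C7. In the drawn product C9 is a ring carbon that still holds the vinyl and ester groups, the link between C9 and N4 has dropped from a double to a single bond, and the link between C7 and C6 is drawn as a double bond.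

What would somebody make of that with no computer at hand? The forecaster reasoned that the ester group on C9 would lower the accepting orbital of the diazo unit. It reasoned that the methyl and hydroxymethyl groups would raise the donating orbital of the triple bond. The main flow of electrons should then run from the alkyne into the diazo unit, and the forecaster took C9 as the site that would accept most readily, probably wrongly, since in a diazo ester that site is usually the terminal nitrogen, here N2. The forecaster concluded that C9-C7 should be clearly more advanced than N2-C6 at the transition state. The forecaster expected the vinyl group to temper the reactivity of the diazo unit. It also expected the linear alkyne to resist bending, and it judged that both effects would push the barrier upward. What of the lengths? The forecaster expected C9-C7 to be the shorter contact of the two, and it expected N2-C6 to be clearly longer. The forecaster concluded that the transition state should be early, since both distances should stay long against the final bonds and the alkyne should bend only mildly.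

Now turn to the calculation. From here on, energies are given in electronic energy at ωB97M-V/def2-TZVP//B3LYP-D3(BJ)/def2-SVP in the gas phase and a barrier is counted from the separated molecules, unless something else is named. Which pair of orbitals lies closest? The gap from the HOMO of partner A to the LUMO of partner B at B3LYP-D3(BJ)/def2-SVP, 6.8 eV, is larger than the gap from the HOMO of partner B to the LUMO of partner A at B3LYP-D3(BJ)/def2-SVP, 4.9 eV. What does it cost to bring the partners into shape, and what comes back? The 23.1 kcal/mol of electronic energy to distort partner A, the 12.8 kcal/mol of electronic energy to distort partner B and the electronic interaction energy of -21.1 kcal/mol between them add up to the barrier of 14.8 kcal/mol in electronic energy above the separated molecules at B3LYP-D3(BJ)/def2-SVP in the gas phase. The figure to carry with you is a barrier of 20.3 kcal/mol at ωB97M-V/def2-TZVP//B3LYP-D3(BJ)/def2-SVP in the gas phase, in electronic energy, above the separated molecules. The blind forecast of 19.0 kcal/mol for the barrier in electronic energy above the separated molecules at ωB97M-V/def2-TZVP//B3LYP-D3(BJ)/def2-SVP in the gas phase was 1.3 kcal/mol too low, which counts as a hit. Across the whole step the calculation has a -44.2 kcal/mol reaction energy at ωB97M-V/def2-TZVP//B3LYP-D3(BJ)/def2-SVP in the gas phase, in electronic energy, between the separate, relaxed molecules of the two sides.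

Next, the geometry. Where does the contact at C9 stand? The optimised structure has C9-C7 at 2.32 Å at the transition state. The forecast of 2.20 Å for C9-C7 was 0.12 Å too short, which counts as a hit. And the contact at N2? Here the calculation has N2-C6 at 2.13 Å. The forecast of 2.52 Å for N2-C6 was 0.39 Å too long. For scale, compare C9-C7 at 1.52 Å at the product end of the path and N2-C6 at 1.43 Å.

How far along is the transition state, then? You need one more convention for that: charges are IAO charges and bond orders are Wiberg bond orders in the IAO basis, at B3LYP-D3(BJ)/def2-SVP. The two new contacts carry C9-C7 with a bond order of 0.26 at the transition state and N2-C6 with a bond order of 0.33. Within the partners themselves you find C9-N4 with a bond order of 1.19, C7-C6 with a bond order of 2.42 and N4-N2 with a bond order of 2.25. Measured along the way to the product, C9-C7 has covered 28% of the way to its product bond order, and N2-C6 has covered 31% of the way to its product bond order. N2-C6 and C9-C7 are about equally far along at the transition state. The blind forecast that C9-C7 would be clearly more advanced than N2-C6 does not hold. The path has a single stage. The two forming bonds have made 29% of their change in bond order on average at the transition state. The blind forecast that the transition state would be early holds: the transition state is early.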